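Notes to self on the ring contraction of `[H]/N=[C:2]1/C[NH:7][CH2:3][N:8]1O`, written so that I can follow them again later.

On seeing the structures, the forecaster pictured a ring collapse with fragmentation in a single event. The drawing itself is plain enough. The reactant is a five-membered ring made of N8, C2, a methylene carbon, N7 and C3. N8 carries the hydroxyl group and C2 carries the exocyclic imine. The labelled reaction is `[H]/N=[C:2]1/C[NH:7][CH2:3][N:8]1O>>O[N:8]=[CH2:3].[H]/N=[C:2]1/C[NH:7]1`. The N7-C2 bond forms, the N8-C2 bond breaks and the C3-N7 bond breaks. What leaves is `C=NO`, and what stays is the three-membered ring `[H]/N=C1/CN1`, still with its exocyclic imine.

Now the reasoning from the structures alone. The forecaster reasoned that the hydroxyl group on N8 should make that nitrogen a reasonable leaving partner. It reasoned that the exocyclic imine should make C2 somewhat electrophilic toward the lone pair of N7. The forecaster judged that neither group would help much. The forecaster thought the product side would be costly, since a comfortable ring would be split into two fragments and one of them would be a small ring with an exocyclic imine. From this the forecaster inferred a step clearly uphill in electronic energy. A transition state for such a step should look like the product, and the forecaster expected it to sit late along the path. It reasoned that the new link from N7 to C2 should by then be close to a full bond. The link from C3 to N7 was expected to be stretched past a normal single bond but not yet released. For the barrier the forecaster argued that the transition state would have to pay for a partly made small ring and for two partly broken bonds. Compensation from the growing double bond of the leaving fragment was expected to be limited.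

On to the calculation, geometry to begin with. At the saddle point the reacting atoms form a ring of four atoms: C2, N7, C3 and N8. The bond that closes the small ring is the natural place to start, and the optimised structure has N7-C2 at 1.57 Å at the transition state. The forecast of 1.70 Å for N7-C2 came out 0.13 Å too long, which counts as a hit. For reference, the same contact ends as N7-C2 at 1.37 Å at the product end of the path.

The next question is how far N7 has let go of C3. That bond starts as C3-N7 at 1.45 Å at the reactant end of the path, and the saddle point shows C3-N7 at 1.65 Å at the transition state. On this distance, the forecast of 2.05 Å for C3-N7 came out 0.40 Å too long.

The third bond has its own numbers. In the reactant I find N8-C2 at 1.41 Å at the reactant end of the path, and at the top of the path N8-C2 at 2.32 Å at the transition state.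

Lengths only go so far, so bond orders next. A convention to note once: the charges are IAO charges and the bond orders are of Wiberg's kind, in the IAO basis, at B3LYP-D3(BJ)/def2-SVP. Bond by bond, N7-C2 stands at 65% of its change in bond order at the transition state, and N8-C2 stands at 83% of its change in bond order. For the remaining one, C3-N7 stands at 34% of its change in bond order. As an overall figure, on average the three forming and breaking bonds stand at 61% of their change in bond order. Where that places the saddle point along the path: the blind forecast that the transition state would be late holds: the transition state is late.

A note on the sequence as well: along the path C3-N7 lags behind N8-C2, and the path runs in one stage. The analysis of the bond orders also yields a synchronicity of 0.78 at the transition state.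

Charges, kept in pairs so that each has its reference. N8 goes from N8 with a charge of -0.10 e at the reactant end of the path to N8 with a charge of -0.37 e at the transition state. N7 goes from N7 with a charge of -0.40 e at the reactant end of the path to N7 with a charge of -0.27 e at the transition state.

Energies come at the end. The convention for them: unless something else is named, an energy here is an electronic energy at ωB97M-V/def2-TZVP on geometries from B3LYP-D3(BJ)/def2-SVP in the gas phase, and a barrier is counted from the minimum at the reactant end of the path. Between the two ends, the calculation gives a reaction energy of 39.9 kcal/mol in electronic energy between the minima at the two ends of the path at ωB97M-V/def2-TZVP//B3LYP-D3(BJ)/def2-SVP in the gas phase. The climb to the saddle point comes out as a 94.1 kcal/mol barrier in electronic energy above the minimum at the reactant end of the path at ωB97M-V/def2-TZVP//B3LYP-D3(BJ)/def2-SVP in the gas phase. The blind forecast of 55.0 kcal/mol for the barrier in electronic energy above the minimum at the reactant end of the path at ωB97M-V/def2-TZVP//B3LYP-D3(BJ)/def2-SVP in the gas phase came out 39.1 kcal/mol too low.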